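What could the forecaster see? The drawn structures, the list of bonds that change, and the question. It saw no calculated number. I put myself in the same seat and read the reactant, `C[C:2](C)([CH2:6]O)[CH:8](O)[CH:3]=O`.

C2 is a quaternary carbon. It bears two methyl groups, the hydroxymethyl carbon C6 and the carbinol carbon C8. C8 bears a hydroxyl group and the aldehyde carbon C3. The products are `C[C:2](C)=[CH:8]O` and `O=[CH:3][CH2:6]O`. I compare the two sides. C6-C3 forms. C2-C6 breaks. C8-C3 breaks. C2-C8 rises to a double bond. One molecule on the left, two on the right. The reacting atoms C2, C8, C3 and C6 form a ring of four atoms at the transition state.

Now the forecaster's reasoning. The forecaster pictured a four-centred alkyl shift, with C6 handed from C2 to C3. It reasoned that such a reorganisation of the sigma framework is electronically disfavoured and should demand a high barrier. The forecaster thought that the substituents would help only modestly. It reasoned that the aldehyde would make C3 electrophilic enough to accept C6. It thought that the two methyl groups would stabilise whatever character builds on C2, and that the hydroxyl group on C8 would donate into the nascent double bond. In the forecaster's view none of this would remove the penalty of the four-centred shift. For the geometry, the forecaster expected the forming C6-C3 to be somewhat longer than the breaking C8-C3. It judged that bond making and bond breaking would be about equally advanced, so it expected a central transition state.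

The RGD1 data set gives the saddle point and the energies: electronic energies at B3LYP-D3/TZVP in the gas phase, each side as the set optimised it, each molecule on its own. Ours, on the set's geometries, are the bond orders (Wiberg, IAO basis) and the IAO charges, at B3LYP-D3(BJ)/def2-SVP. The set assigned the saddle point to this reaction with a trained classifier, and it reports no path followed from it at a DFT level.

I take the geometry before the energies. In the optimised saddle point I find C6-C3 at 1.96 Å at the transition state. On that distance, the forecast of 2.15 Å for C6-C3 was 0.19 Å too long. Next the bond that ties the aldehyde carbon to the chain: the structure has C8-C3 at 1.61 Å. The forecast of 2.05 Å for C8-C3 was 0.44 Å too long. The third bond of the ring gets a look too: C8-C3 at the transition state, 1.61 Å, is shorter than C2-C6, 2.46 Å.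

How far has each bond changed at the saddle point? I go through the bond orders. The new bond shows a bond order of 0.55 for C6-C3 at the transition state, and C6-C3 stands at 55% of its change in bond order. For the bond from the quaternary carbon, C2-C6 stands at 80% of its change in bond order. For the bond to the aldehyde carbon, C8-C3 stands at 20% of its change in bond order. I note the contrast between the two breaking bonds: at the transition state, C8-C3 is less advanced than C2-C6. And for the aldehyde carbon's two partners: at the transition state, C6-C3 is further along than C8-C3. The bond between C2 and C8 comes with a bond order of 1.06 for C2-C8 at the transition state. Then the overall figure: on average the three forming and breaking bonds stand at 52% of their change in bond order. As to where the saddle point sits, the blind forecast that the transition state would be central holds: the transition state is central.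

Now the energies. The two sides differ by a reaction energy that comes to 21.3 kcal/mol. The back reaction faces a reverse barrier of 49.1 kcal/mol above the separate products. In the forward direction the calculation gives a barrier above the reactant that comes to 70.4 kcal/mol. For this height, the blind forecast of 64.0 kcal/mol for the barrier was 6.4 kcal/mol too low.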